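The step `CC(C)[N:3]=[N+:2]=[N-:5].N#CC[CH:9]=[CH2:1]>>CC(C)[N:3]1[N:2]=[N:5][CH2:1][C@@H:9]1CC#N` has to make two bonds, N3-C9 and N5-C1. In the same step C9-C1 drops to a single bond, and N3-N2 drops to a single bond. The terminal nitrogen N5 ends up on the methylene end C1, while N3 keeps the isopropyl group and C9 keeps the cyanomethyl arm, so the product carries a ring of five atoms. The step drawn here, read from left to right, is a 1,3-dipolar cycloaddition of an azide to an alkene.

The path from the two molecules to this ring passes a saddle point, and the height of that saddle point can be quoted in several ways. How high is it? In which kind of energy is the height stated, and from which starting point is it counted? What follows is electronic energy at ωB97M-V/def2-TZVP on geometries from B3LYP-D3(BJ)/def2-SVP in the gas phase, with each barrier counted from the separated molecules, wherever nothing else is named. The saddle point then carries a 17.9 kcal/mol barrier above the separated molecules, in electronic energy at ωB97M-V/def2-TZVP//B3LYP-D3(BJ)/def2-SVP in the gas phase.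

What becomes of this figure as the vibrations of the molecules enter, one kind of energy after another? The zero-point term comes in next, and the saddle point carries a 19.2 kcal/mol barrier above the separated molecules, in electronic energy with zero-point energy at ωB97M-V/def2-TZVP//B3LYP-D3(BJ)/def2-SVP in the gas phase. The enthalpy of activation is the heat that has to be taken up at constant pressure to bring the reactants to the transition state. In enthalpy the count stands at an 18.6 kcal/mol barrier above the separated molecules, in enthalpy at ωB97M-V/def2-TZVP//B3LYP-D3(BJ)/def2-SVP in the gas phase. The barrier, counted from the separated molecules, moves by 0.7 kcal/mol when enthalpy takes the place of electronic energy at B3LYP-D3(BJ)/def2-SVP in the gas phase: the two values count as about the same.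

Free energy comes next, and the harmonic treatment brings a 31.7 kcal/mol barrier above the separated molecules, in free energy (harmonic, 1 atm) at ωB97M-V/def2-TZVP//B3LYP-D3(BJ)/def2-SVP in the gas phase. The barrier, counted from the separated molecules, rises by 13.8 kcal/mol when free energy (harmonic, 1 atm) takes the place of electronic energy at B3LYP-D3(BJ)/def2-SVP in the gas phase. How does the treatment of the low modes bear on the count? The treatment after Grimme brings a 32.5 kcal/mol barrier above the separated molecules, in free energy (low modes after Grimme, 1 atm) at ωB97M-V/def2-TZVP//B3LYP-D3(BJ)/def2-SVP in the gas phase. The standard state is the last variation, and here the calculation finds a 29.8 kcal/mol barrier above the separated molecules, in free energy (harmonic, 1 M) at ωB97M-V/def2-TZVP//B3LYP-D3(BJ)/def2-SVP in the gas phase and a 30.6 kcal/mol barrier above the separated molecules, in free energy (low modes after Grimme, 1 M) at ωB97M-V/def2-TZVP//B3LYP-D3(BJ)/def2-SVP in the gas phase.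

Each of these counts begins at the separated molecules. The two partners also form a complex at the reactant end of the path, and that minimum is a starting point of its own. From there the saddle point carries a 22.7 kcal/mol barrier above the complex of the two partners, in electronic energy at ωB97M-V/def2-TZVP//B3LYP-D3(BJ)/def2-SVP in the gas phase. The same saddle point, counted from that complex in free energy, carries a 24.7 kcal/mol barrier above the complex of the two partners, in free energy (low modes after Grimme, 1 atm) at ωB97M-V/def2-TZVP//B3LYP-D3(BJ)/def2-SVP in the gas phase. How far apart do the two zeros lie? Counted from the complex of the two partners the barrier in electronic energy at B3LYP-D3(BJ)/def2-SVP in the gas phase is 6.8 kcal/mol higher than counted from the separated molecules. One caution: in a basis of this size each partner borrows the other's basis functions once the two are close, which lowers the complex and the transition state by a few kcal/mol against the separated molecules (basis-set superposition).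

Where does the step lead? The path ends with a reaction energy that comes to -21.0 kcal/mol between the minima at the two ends of the path, in electronic energy at B3LYP-D3(BJ)/def2-SVP in the gas phase. The step shows a reaction energy that comes to -25.2 kcal/mol between the minima at the two ends of the path, in electronic energy at ωB97M-V/def2-TZVP//B3LYP-D3(BJ)/def2-SVP in the gas phase.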